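A: On seeing `Cn1cc(O)c(=O)cc1C[N@H+:2](CCNc1ccnc2cc(Cl)ccc12)[C@@](C)(Oc1ccccc1)[O-:7].[O:3]=[c:4]1[nH:5]cccc1>>c1(cn(c(cc1=O)C[N:2]([C@@](Oc1ccccc1)([OH:7])C)CCNc1c2ccc(Cl)cc2ncc1)C)O.[n:5]1[c:4](cccc1)[OH:3]`, the forecaster reasoned that the reactant should be a poorly stabilised charge-separated adduct.

B: Which bonds change?

A: As drawn, N2-H2 and N5-H5 break, while O7-H5 and H2-O3 form.

B: How did the forecaster approach the barrier?

A: It expected both protons to be engaged in a cyclic array in the reactant. It thought that the heavy atoms would need little reorganisation. The forecaster concluded that the well should be shallow and that the barrier should be small. It also thought that lost zero-point energy in the stretching modes might lower the free energy barrier further.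

B: And what did it picture at the saddle point?

A: The forecaster pictured a concerted but asynchronous transfer. It judged O7 to be the most basic site. It thought H5 on the pyridone nitrogen fairly acidic. So H5 should run ahead and should be largely on O7, though shared. O7-H5 should be nearly formed but longer than a normal hydroxyl bond.

B: And the other proton?

A: The forecaster argued that H2 would be less acidic than O7 would be basic. It reasoned that O3 would be a good acceptor only once the pyridone had lost H5. N2-H2 should therefore be moderately stretched beyond its normal length.

B: Then to the calculation. What kind of step is this?

A: The step is a proton relay through 2-pyridone which converts a zwitterionic tetrahedral adduct into the neutral one.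

B: And the numbers behind it?

A: The origin of both energies and geometries is the neural network potential OrbMol v2. Gas-phase free energy (298 K, 1 atm, low modes after Grimme) is meant, counted from the reactant-side minimum, unless noted; in that minimum the molecules form one complex. The barrier comes from a single starting conformer.

B: How large is the barrier?

A: The calculation arrives at a 1.8 kcal/mol barrier. The blind guess of 3.0 kcal/mol for the barrier lies 1.2 kcal/mol over the calculated value.

B: And the step as a whole?

A: It comes with a reaction energy of -2.9 kcal/mol, from start to end of the path, the products staying together as one complex.

B: Now the geometry around H5.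

A: The reactant shows N5-H5 measuring 1.05 Å at the path's start. The saddle point shows N5-H5 of length 1.14 Å at the saddle point, beside O7-H5 measuring 1.38 Å at the saddle point. The forecast of 1.15 Å for O7-H5 is 0.23 Å shorter than the calculated value.

B: What do the bond orders say on that side?

A: Wiberg bond orders were computed with GFN2-xTB. The saddle point carries a bond order of 0.27 for O7-H5 at the transition state and a bond order of 0.61 for N5-H5.

B: What of the pyridone oxygen?

A: O3 shows a bond order of 0.48 for H2-O3 and a bond order of 1.31 for O3-C4. H2-O3 in the transition structure, 1.18 Å, is shorter than O7-H5, 1.38 Å. The guess that H5 would run ahead and be largely on O7 did not hold, as H2 leads and H5 is still mainly on N5. The product has an O7-H5 separation of 1.00 Å at the product end and an H2-O3 distance of 0.99 Å in the path's last minimum.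

B: That leaves N2-H2.

A: Its bond order comes in as a bond order of 0.39 for N2-H2 at the saddle. The reactant shows N2-H2 of length 1.05 Å at the path's reactant end, and the saddle point shows N2-H2 of length 1.33 Å in the transition state. The forecast of 1.20 Å for N2-H2 is 0.13 Å shorter than the calculated value. The potential was fitted to ωB97M-V/def2-TZVPD. To match DFT on steps of this kind, the energy of the saddle point was lowered by three tenths of a kcal/mol.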